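I read the drawing first. The reaction is `O=[c:4]1[o:3][n:6][c:5](-[c:9]2ccc(-c3ccc(Cl)cc3)s2)[o:1]1>>O=[C:4]=[O:3].Clc1ccc(-c2cc[c:9]([N:6]=[C:5]=[O:1])s2)cc1`. The reactant holds a five-membered ring. Its atoms are C4, O3, N6, C5 and O1, in that order. C4 carries a doubly bonded oxygen and sits between O3 and O1. N6 is joined to O3 and to C5. C5 also bears the thiophene ring through C9. That thiophene carries a chlorophenyl group on its far side. As drawn, from left to right, this step is a loss of carbon dioxide from a dioxazolone to an isocyanate (the Lossen type).

Now the bonds. C9-N6 forms. C9-C5 breaks. N6-O3 breaks. C4-O1 breaks. So the thienyl group must move from C5 to N6, and the ring must lose carbon dioxide.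

The forecaster reasoned that N6-O3 was the weakest link in the ring. It expected N6-O3 to change before C4-O1. The forecaster pictured a path with one transition state and two stages. The ring should open to a nitrene-like arrangement, and C9 should then migrate to N6 with the final loss of carbon dioxide. The forecaster argued that a strongly downhill step should keep the transition state from being late. It judged that the transition state should be central. The forecaster guessed a barrier height for a ring with a donating aryl group.

I commit to nothing yet. I follow the path, one point at a time. The level is B3LYP-D3(BJ)/def2-SVP in the gas phase, the energies are given in electronic energy and a barrier is counted from the minimum at the reactant end of the path, unless something else is named. The bond orders are of Wiberg's kind, in the IAO basis.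

I look at C9-N6, C9-C5, N6-O3 and C4-O1. At 1% of the stretch of the path in which the bonds change, the electronic energy at B3LYP-D3(BJ)/def2-SVP in the gas phase is 10.5 kcal/mol above the minimum at the reactant end of the path, with C9-N6 at 2.37 Å (bond order 0.02), C9-C5 at 1.48 Å (1.03), N6-O3 at 1.47 Å (0.94), C4-O1 at 1.50 Å (0.85).

How high is the saddle point? The calculation gives a barrier of 43.4 kcal/mol above the minimum at the reactant end of the path, in electronic energy at ωB97M-V/def2-TZVP//B3LYP-D3(BJ)/def2-SVP in the gas phase. Beside it, the calculation has a barrier of 39.7 kcal/mol above the minimum at the reactant end of the path, in electronic energy at B3LYP-D3(BJ)/def2-SVP in the gas phase. The blind forecast of 28.0 kcal/mol for the barrier in electronic energy above the minimum at the reactant end of the path at B3LYP-D3(BJ)/def2-SVP in the gas phase turned out 11.7 kcal/mol too low.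

Where does the transition state lie? The transition state lies at 32% of the stretch of the path in which the bonds change. There I read C9-N6, C9-C5, N6-O3 and C4-O1 again. At 32% of the stretch of the path in which the bonds change, the electronic energy at B3LYP-D3(BJ)/def2-SVP in the gas phase is 39.7 kcal/mol above the minimum at the reactant end of the path, with C9-N6 at 2.11 Å (bond order 0.21), C9-C5 at 1.50 Å (0.91), N6-O3 at 1.95 Å (0.34), C4-O1 at 2.02 Å (0.26). The path goes on beyond the point at 32% of that stretch: the energy there is still 83.6 kcal/mol above the minimum at the product end of the path. The whole step shows a reaction energy that comes to -43.9 kcal/mol between the minima at the two ends of the path, in electronic energy at B3LYP-D3(BJ)/def2-SVP in the gas phase.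

Do the bonds change together or one after the other? Along the path N6-O3 changes before C9-N6, and along the path C9-C5 lags behind C4-O1. That leaves N6-O3 against C4-O1. The blind forecast that N6-O3 would change before C4-O1 along the path has the numbers leaning against it: they put C4-O1 slightly ahead at the transition state, though not by enough on every measure for a firm call. On the place of the saddle point, the blind forecast that the transition state would be central holds: early or late is judged here by the bond orders: on average the four forming and breaking bonds have come 44% of their way at the transition state (early under 40%, late over 60%), which makes it central; the place on the way, in per cent of the stretch, is a second measure. The blind forecast that the path would run in two stages does not hold: the path has a single stage.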